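Look at what is drawn before you ask what happens: `[CH2:3]=[N+:1]=[N-:7].COc1ccccc1[C:6]#[C:9]C>>COc1ccccc1[C:6]1=[C:9](C)[CH2:3][N:1]=[N:7]1`. Partner A is `[CH2:3]=[N+:1]=[N-:7]`, which bears N1, C3 and N7, and partner B is `C[C:9]#[C:6]c1ccccc1OC`, which bears C6 and C9. What sits on the reacting atoms? C3 is a methylene end joined to N1, and N7 is the terminal nitrogen. Across the triple bond, C6 bears the methoxyphenyl ring, with its methoxy group in the ortho position, and C9 bears a methyl group. The step drawn here, read from left to right, is a 1,3-dipolar cycloaddition of a diazo compound to an alkyne.

Which bonds have to form? C3-C9 and N7-C6 are the new bonds. C3-N1 drops to a single bond, and C9-C6 is drawn as a double bond in the product. The drawn product holds a ring of five atoms.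

What might you reason from these structures alone? The forecaster reasoned that C3 would be the nucleophilic end and would lead the attack on C9. It reasoned that N7 would be the electrophilic end and would close onto C6 only later. The forecaster thought that the ring on C6 could delocalize whatever charge or radical character might develop at that carbon. From this one would expect C3-C9 to be further advanced than N7-C6 at the transition state. The forecaster guessed a distance for each forming bond as well. For the barrier, the forecaster reasoned that the methyl group would raise the energy of the alkyne's accepting orbital somewhat. It assumed that the methoxy group would give the triple bond no strong activation. The forecaster concluded that these substituents would push the barrier up.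

How many stages does the path take? The path has a single stage. At the transition state the reacting atoms form a ring of five atoms. Go to that saddle point, and you find lengths of 2.18 Å for C3-C9 and 2.45 Å for N7-C6 at the transition state. The forecast of 2.25 Å for C3-C9 turned out 0.07 Å too long, which counts as a hit. The forecast of 2.45 Å for N7-C6 turned out exactly right, which counts as a hit. At the other end of the path you meet C3-C9 measuring 1.49 Å at the product end of the path and N7-C6 measuring 1.44 Å.

How far has each bond come? Charges are IAO charges and bond orders are Wiberg bond orders in the IAO basis, at B3LYP-D3(BJ)/def2-SVP. The saddle point carries a bond order of 0.33 for C3-C9 at the transition state and a bond order of 0.21 for N7-C6. C3-C9 stands at 33% of its change in bond order, and N7-C6 stands at 19% of its change in bond order. Along the path N7-C6 lags behind C3-C9. The blind forecast that C3-C9 would be further along than N7-C6 at the transition state has the numbers leaning its way: they put C3-C9 ahead, though not by enough on every measure for a firm call. On average the two forming bonds stand at 26% of their change in bond order at the transition state, and the transition state is early.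

What moves as you cross the saddle? The structure there has a single imaginary frequency of 459i cm-1. C3-C9 makes up 74% of the stretching of the two forming bonds in the imaginary mode, and N7-C6 makes up 26% of the stretching of the two forming bonds in the imaginary mode.

Now the energies. Unless the sentence names something else, read every energy as electronic energy at ωB97M-V/def2-TZVP on geometries from B3LYP-D3(BJ)/def2-SVP in the gas phase and every barrier as measured from the complex of the two partners. The climb comes out as a 24.2 kcal/mol barrier above the complex of the two partners, in electronic energy at ωB97M-V/def2-TZVP//B3LYP-D3(BJ)/def2-SVP in the gas phase. The blind forecast of 18.5 kcal/mol for the barrier in electronic energy above the complex of the two partners at ωB97M-V/def2-TZVP//B3LYP-D3(BJ)/def2-SVP in the gas phase turned out 5.7 kcal/mol too low. What does it cost to bend each partner into shape? The 16.3 kcal/mol of electronic energy to distort partner A, the 10.7 kcal/mol of electronic energy to distort partner B and the electronic interaction energy of -11.8 kcal/mol between them add up to the barrier of 15.2 kcal/mol in electronic energy above the separated molecules at B3LYP-D3(BJ)/def2-SVP in the gas phase. And where does the step end? You arrive at a reaction energy of -49.1 kcal/mol between the minima at the two ends of the path, in electronic energy at ωB97M-V/def2-TZVP//B3LYP-D3(BJ)/def2-SVP in the gas phase.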